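Which groups sit on or next to the reacting atoms of the step drawn as `C1CC1[N+:3](=[CH2:6])[O-:2].N#CC[CH:4]=[CH2:1]>>N#CC[C@H:4]1[O:2][N:3](C2CC2)[CH2:6][CH2:1]1`?

The step drawn here, read from left to right, is a 1,3-dipolar cycloaddition of a nitrone to an alkene.

What is each molecule on the left? The nitrone `[CH2:6]=[N+:3]([O-:2])C1CC1` has a cyclopropyl ring on N3, which carries the formal positive charge. N3 is double-bonded to C6, a methylene end with two hydrogens, and singly bonded to O2, which carries the formal negative charge. The alkene `[CH2:1]=[CH:4]CC#N` has a methylene end at C1. Its other alkene carbon, C4, bears one hydrogen and a cyanomethyl group, which places the cyano group one carbon away from C4.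

What stands on the right? The product `N#CC[C@@H:4]1[CH2:1][CH2:6][N:3](C2CC2)[O:2]1` is a single molecule with no formal charges. Its saturated five-membered ring runs through O2, N3, C6, C1 and C4 and holds one oxygen, one nitrogen and three carbons. C4 is a stereocentre, with one configuration drawn.

Which bonds change between the two sides? Two bonds form. C6-C1 forms between the two methylene ends. O2-C4 forms between the oxygen and the carbon bearing the cyanomethyl group. C6-N3 drops to a single bond. C1-C4 drops to a single bond.

The geometries come from B3LYP-D3(BJ)/def2-SVP and stay the same at both levels; by reaction energy is meant the difference between the separate, relaxed molecules of the two sides; the comparison is of electronic energies in the gas phase. This step's reaction energy reads -33.7 kcal/mol at B3LYP-D3(BJ)/def2-SVP and -37.2 kcal/mol at ωB97M-V/def2-TZVP: a shift of -3.5 kcal/mol. Among the 482 steps counted for this class, the median shift is -3.8 kcal/mol, with eight of ten between -6.0 kcal/mol and -2.4 kcal/mol; this step, one of those counted, lies inside that span. For a further step of this class, the reaction energy at ωB97M-V/def2-TZVP is estimated as the one at B3LYP-D3(BJ)/def2-SVP less 3.8 kcal/mol, usually to within 2.2 kcal/mol, that span's farthest reach from its median; it is the shift's spread that the margin measures: how near either level comes to the true value is another matter. Applied to this step, the rule turns -33.7 kcal/mol into -37.5 kcal/mol (less 3.8 kcal/mol); at ωB97M-V/def2-TZVP the calculation gives -37.2 kcal/mol, 0.3 kcal/mol away, inside the margin.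

How often such an estimate holds was counted on some computed cases of the class; for further cases it may hold less often.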